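The reactant `C[N:8]([C:9](N)=[O:5])[C:7](N)=O` carries three groups on its central nitrogen N8: a methyl group and two carbamoyl groups. One carbamoyl carbon is C9, which bears the carbonyl oxygen O5 and an amino group. The other is C7, which has its own carbonyl oxygen and amino group. In the product `C/[N:8]=[C:9](\N)[O:5][C:7](N)=O` the carbamoyl group of C7 sits on O5.

Which bonds must change for that? C7-O5 forms and N8-C7 breaks. As drawn, N8-C9 rises to a double bond and C9-O5 drops to a single bond. The atoms N8, C9, O5 and C7 make up a ring of four atoms at the transition state.

What would one expect from the structures alone? The forecaster reasoned that a ring of four atoms gives poor orbital overlap, so the barrier should be large. It reasoned that a carbonyl oxygen would be a weak nucleophile. The nitrogen was thought to be a poor leaving group until its lone pair could swing toward C9. The forecaster judged the product to be the less stable side, and it inferred that the transition state would be late. On the sequence, the forecaster pictured the oxygen building up its new bond to C7 ahead of the cleavage at nitrogen. The path should therefore run in two stages, an addition followed by an expulsion of the nitrogen.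

Two conventions are needed for the walk along the path. On the energies, what follows is electronic energy at B3LYP-D3(BJ)/def2-SVP in the gas phase wherever nothing else is named, with each barrier counted from the minimum at the reactant end of the path. On the bonds, bond orders are Wiberg bond orders in the IAO basis.

Where do O5 and C7 stand near the reactant end, and how is C7 held by N8 there? The calculation gives this answer for the two bonds: at 24% of the stretch of the path in which the bonds change the electronic energy at B3LYP-D3(BJ)/def2-SVP in the gas phase is 22.8 kcal/mol above the minimum at the reactant end of the path, with C7-O5 at 2.34 Å (bond order 0.03), N8-C7 at 1.50 Å (0.87).

The next thing to look at is the top of the path. Where does it lie? According to the calculation, the transition state comes at 66% of the stretch of the path in which the bonds change. On its position, the blind forecast that the transition state would be late does not hold: judged by how far the bond changes have come, the transition state is central.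

How high is that top? The calculation gives a barrier of 53.5 kcal/mol in electronic energy above the minimum at the reactant end of the path at B3LYP-D3(BJ)/def2-SVP in the gas phase. On the same geometries the calculation gives a barrier of 51.7 kcal/mol in electronic energy above the minimum at the reactant end of the path at ωB97M-V/def2-TZVP//B3LYP-D3(BJ)/def2-SVP in the gas phase. On the height, the blind forecast of 40.0 kcal/mol for the barrier in electronic energy above the minimum at the reactant end of the path at B3LYP-D3(BJ)/def2-SVP in the gas phase came out 13.5 kcal/mol too low.

How do the two bonds at C7 share the stretch? For the new bond the calculation finds that C7-O5 reaches half of its change at 64% of the stretch of the path in which the bonds change. For the old one it finds that N8-C7 reaches half of its change at 59% of that stretch. On the sequence, the blind forecast that C7-O5 would change before N8-C7 along the path stays open: the calculation does not settle it. On the shape of the path, the forecast that the path would run in two stages does not hold: the path has a single stage.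

What remains is the product end, where the question is how C7 is held by O5 and how distant N8 has become. In the calculation, at 100% of the stretch of the path in which the bonds change the electronic energy at B3LYP-D3(BJ)/def2-SVP in the gas phase is 36.8 kcal/mol above the minimum at the reactant end of the path, with C7-O5 at 1.44 Å (bond order 0.84), N8-C7 at 2.35 Å (0.04).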